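What the forecaster could see in this case was limited to the structures, the bonds that change, the level, the medium and the question asked; no number of the calculation was available to it. The reaction as drawn is `CC[C:4]#[N+:6][CH2-:3].COC(=O)[CH:5]=[CH2:1]>>CC[C:4]1=[N:6][CH2:3][CH2:1][C@@H:5]1C(=O)OC`. As drawn, from left to right, this step is a 1,3-dipolar cycloaddition of a nitrile ylide to an alkene. Here partner A is `[CH2-:3][N+:6]#[C:4]CC`, which bears C3, C4 and N6, and partner B is `[CH2:1]=[CH:5]C(=O)OC`, which bears C1 and C5.

The drawing can be read atom by atom. C3 is the methylene end of partner A and carries the formal negative charge, N6 carries the formal positive charge, and C4 is the carbon triply bonded to N6, which also bears the ethyl group. In partner B the ester group stands on C5, and C1 is the terminal carbon of the double bond. Two bonds form, C3-C1 and C4-C5, and C5-C1 drops to a single bond while C4-N6 drops from a triple to a double bond. The product as drawn holds a five-membered ring.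

The forecaster reasoned that C3 would be the most nucleophilic atom of partner A. It also reasoned that the ester group would polarize partner B and make C1 the electrophilic site. Donation from C3 into C1 should then be the main interaction, so C3-C1 was expected to be the shorter forming bond at the transition state and C4-C5 the longer. The forecaster concluded that the barrier should be low because partner A would be very reactive and the gap between its occupied orbital and the empty orbital of partner B would be small. The transition state should then sit early along the path, with both new bonds still long.

Turning to the energies, energies are given in electronic energy at ωB97M-V/def2-TZVP//B3LYP-D3(BJ)/def2-SVP in the gas phase and a barrier is counted from the separated molecules, unless something else is named. The frontier orbitals come first, and the calculation places the HOMO of partner A at -5.3 eV at B3LYP-D3(BJ)/def2-SVP and the LUMO of partner B at -1.4 eV at B3LYP-D3(BJ)/def2-SVP. The gap from the HOMO of partner A to the LUMO of partner B at B3LYP-D3(BJ)/def2-SVP, 3.9 eV, is smaller than the gap from the HOMO of partner B to the LUMO of partner A at B3LYP-D3(BJ)/def2-SVP, 7.5 eV. For the step as a whole, the calculation has a -78.1 kcal/mol reaction energy in electronic energy between the separate, relaxed molecules of the two sides at ωB97M-V/def2-TZVP//B3LYP-D3(BJ)/def2-SVP in the gas phase.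

How high is the climb to the saddle point? Starting from the encounter of the two partners, the computed path has a barrier that comes to 4.1 kcal/mol in electronic energy above the complex of the two partners at ωB97M-V/def2-TZVP//B3LYP-D3(BJ)/def2-SVP in the gas phase. The second starting point gives a barrier that comes to -0.6 kcal/mol in electronic energy above the separated molecules at ωB97M-V/def2-TZVP//B3LYP-D3(BJ)/def2-SVP in the gas phase. The blind forecast of 6.0 kcal/mol for the barrier in electronic energy above the separated molecules at ωB97M-V/def2-TZVP//B3LYP-D3(BJ)/def2-SVP in the gas phase was 6.6 kcal/mol too high. Counted from the separated molecules this barrier is negative: the two first bind to a complex 4.7 kcal/mol below them, and the saddle point still lies below where they started.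

What does the saddle point look like? It has a single imaginary frequency of 201i cm-1. The optimised structure has C4-C5 measuring 2.54 Å at the transition state. The forecast of 2.75 Å for C4-C5 was 0.21 Å too long. The second forming bond appears as C3-C1 measuring 2.54 Å. The forecast of 2.25 Å for C3-C1 was 0.29 Å too short. At the close of the path the two new bonds stand as C4-C5 measuring 1.54 Å at the product end of the path and C3-C1 measuring 1.55 Å. The motion across the saddle point divides as follows: C4-C5 makes up 19% of the stretching of the two forming bonds in the imaginary mode, and C3-C1 makes up 81% of the stretching of the two forming bonds in the imaginary mode.

For the electronic description of the same structure, bond orders are Wiberg bond orders in the IAO basis and charges are IAO charges, at B3LYP-D3(BJ)/def2-SVP. The new bonds appear as C4-C5 with a bond order of 0.14 at the transition state and C3-C1 with a bond order of 0.23. Among the bonds present from the start, the structure has C5-C1 with a bond order of 1.68 and C3-N6 with a bond order of 1.42. In terms of progress, C4-C5 has made 14% of its change in bond order, and C3-C1 has made 23% of its change in bond order. The two forming bonds have made 19% of their change in bond order on average. The structure carries a synchronicity of 0.77 at the transition state. On where the saddle point lies along the path, the blind forecast that the transition state would be early holds: the saddle point is early.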